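One carbon-carbon bond has to be made and one broken in `C/N=[C:4](O)/[C:8](=[CH:7]/C)[NH2:1]>>C/N=[C:4](\O)[CH:7](C)[C-:8]=[NH2+:1]`: C4-C7 forms and C4-C8 breaks. By its class are meant the steps of two public data sets, computed anew, that share its pattern of bonds formed, broken and changed in order between the same elements.

The reactant is an open chain with no ring in it. C8 has three neighbours: the amino group through N1, C4 through a single bond, and C7 through a double bond. C7, at the other end of that double bond, bears one hydrogen and a methyl group. C4 carries a hydroxyl group and a double bond to a nitrogen that bears a methyl group. Neither of those attachments is touched in this step: the hydroxyl oxygen and the methylated nitrogen stay on C4. N1 bears two hydrogens and keeps them, and the hydrogen on C7 also stays where it is. No hydrogen changes its atom, then; what shifts is the whole unit built on C4, from C8 across to the neighbouring C7.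

In the same step C8-C7 drops to a single bond and C8-N1 rises to a double bond. At the saddle point C4, C7 and C8 form a three-membered ring, and the C8-N1 bond lies outside that ring.

In the product as drawn, C7 is a new branching carbon that bears its hydrogen, its methyl group, C4 and C8. C8 now has two neighbours, C7 and N1, and carries a formal negative charge, while N1 carries a formal positive charge. The molecule as drawn is neutral overall, with the two formal charges on adjacent atoms.

Barriers from the minimum at the reactant end of the path, in electronic energy, in the gas phase, on geometries optimised at B3LYP-D3(BJ)/def2-SVP. From B3LYP/def2-SVP to B3LYP-D3(BJ)/def2-SVP this step's barrier goes from 66.4 kcal/mol to 66.3 kcal/mol: by -0.1 kcal/mol. The 116 steps of its class computed alike show -0.1 kcal/mol in the median for that change, eight of ten between -0.6 kcal/mol and +0.3 kcal/mol: this step lies inside that span. The class's median move, -0.1 kcal/mol, is small: what counts on a next step of this class computed alike is the allowance: the barrier at B3LYP/def2-SVP with the median added came within 0.5 kcal/mol of the barrier at B3LYP-D3(BJ)/def2-SVP in eight of ten or more of these steps. On this step itself 66.4 kcal/mol with the median added gives 66.3 kcal/mol, 0.0 kcal/mol from the 66.3 kcal/mol at B3LYP-D3(BJ)/def2-SVP: within that allowance; with nothing added the two barriers lie 0.1 kcal/mol apart; this step is one of the 116 steps counted.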